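The chloro member: `CO[C@H:8]1[CH:1]=[C:7](Cl)[C:6]1=O>>CO/[CH:8]=[CH:1]\[C:7](Cl)=[C:6]=O`

The formyl member: `CO[C@H:8]1[CH:1]=[C:7](C=O)[C:6]1=O>>CO/[CH:8]=[CH:1]\[C:7](C=O)=[C:6]=O`

Each of the two reactions drawn here, read from left to right, is an electrocyclic ring opening of a cyclobutenone to a vinylketene.

One swap separates the two: the chloro member carries a chlorine on C7 where the formyl member carries a formyl group. Everything else is shared. Each reactant is a four-membered ring with a ketone in it. Going round it: C6 is the carbonyl carbon, C7 is double-bonded to C1, and C8, bonded to C6, bears the methoxy group. In both members the one bond that breaks is C6-C8, and no new bond forms between separate atoms. C1-C8 rises to a double bond, C6-C7 rises to a double bond, and C7-C1 drops to a single bond. The changed group stands directly on C7, an atom in both C6-C7 and C7-C1 and next to C6, one end of the breaking bond. Each product is an open chain: C8 with its methoxy group, C1, then C7 holding its chlorine or formyl group, with C6 and its oxygen as the ketene end.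

One set of geometries, from B3LYP-D3(BJ)/def2-SVP, serves both levels; which barrier is the lower is said only for gaps over 1.0 kcal/mol; electronic energy and the gas phase hold for every barrier here; the zero of both barriers is the reactant at its lowest located minimum.

At B3LYP/def2-SVP, the chloro member has a barrier of 34.2 kcal/mol and the formyl member one of 29.0 kcal/mol; the formyl member's is the lower by 5.2 kcal/mol.

For the chloro member the barrier at B3LYP-D3(BJ)/def2-SVP is 32.6 kcal/mol, for the formyl member it is 28.5 kcal/mol: the formyl member has the lower one, by 4.1 kcal/mol.

The change from B3LYP/def2-SVP to B3LYP-D3(BJ)/def2-SVP moves the chloro member's barrier by -1.6 kcal/mol and the formyl member's by -0.5 kcal/mol; the formyl member's barrier less the chloro member's makes a gap of -5.2 kcal/mol before the change and of -4.1 kcal/mol after, a move of 1.1 kcal/mol.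

For the 350 pairs counted in this class, which 307 reactions make up, the same change of level moves a barrier by 0.6 kcal/mol in the median and a pair's gap by 0.3 kcal/mol, sizes without sign; eight of ten gaps move by 0.7 kcal/mol or less; where the gap is called at B3LYP/def2-SVP, in 221 pairs, the order holds at B3LYP-D3(BJ)/def2-SVP in 211, turns in none and is too close to call in 10; this pair is one of those counted.

Where a further pair of the class comes in, the gap at B3LYP/def2-SVP stands for the gap at B3LYP-D3(BJ)/def2-SVP, give or take 0.7 kcal/mol in eight cases of ten; the barriers themselves move at least twice as far: 0.6 kcal/mol in the median against 0.3 kcal/mol; the 0.7 kcal/mol comes from the spread of the gaps' moves and holds nothing of the error of either level.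

This pair's gap moves by 1.1 kcal/mol, beyond the 0.7 kcal/mol that eight of ten keep; the formyl member has the lower barrier at B3LYP/def2-SVP and at B3LYP-D3(BJ)/def2-SVP alike: the order holds.

How often such an estimate holds was counted on some computed cases of the class; for further cases it may hold less often.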